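`CC(=O)[CH:2]=[N+:1]=[N-:7].CC[CH:9]=[C:5](C)C`

C2-C9 and N7-C5 are the two bonds that have to be made in `CC(=O)[CH:2]=[N+:1]=[N-:7].CC[CH:9]=[C:5](C)C>>CC[C@@H:9]1[C@@H:2](C(C)=O)[N:1]=[N:7][C:5]1(C)C`. C2-N1 and C9-C5 each drop to a single bond. As drawn, from left to right, this step is a 1,3-dipolar cycloaddition of a diazo compound to an alkene.

C2 carries a hydrogen and the acetyl group, C9 a hydrogen and an ethyl group, and C5 two methyl groups. In the product, C2, N1, N7, C5 and C9 stand in a ring of five atoms.

The saddle point between these two sides and the minima on both sides were optimised at B3LYP-D3(BJ)/def2-SVP in the gas phase, and every other level in this discussion is a single point on those structures. At the saddle point, the reacting atoms form a ring of five atoms and the structure is s-trans: the carbonyl group on C2 has its oxygen on the side of its bond to C2 away from the double bond C2-N1.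

Two questions stay open for a reader of the structures alone. How high does this saddle point stand at each level, and what is the energy of the whole step? And how far does each level stand from the geometry's own?

Unless something else is named, barriers are counted from the separated molecules and given in electronic energy, in the gas phase, at B3LYP-D3(BJ)/def2-SVP. The reference point of this discussion is a barrier of 15.5 kcal/mol at B3LYP-D3(BJ)/def2-SVP in the gas phase, in electronic energy, above the separated molecules. Changing the basis set alone, the calculation on those geometries yields a barrier of 14.6 kcal/mol at B3LYP-D3(BJ)/6-31G(d)//B3LYP-D3(BJ)/def2-SVP in the gas phase, in electronic energy, above the separated molecules. Changing the functional alone, the calculation finds a barrier of 15.3 kcal/mol at PBE0-D3(BJ)/def2-SVP//B3LYP-D3(BJ)/def2-SVP in the gas phase, in electronic energy, above the separated molecules. With a new functional and a new basis set, the same geometries come to a barrier of 22.2 kcal/mol at M06-2X/def2-TZVP//B3LYP-D3(BJ)/def2-SVP in the gas phase, in electronic energy, above the separated molecules. Another functional on that same basis set brings a barrier of 20.1 kcal/mol at ωB97M-V/def2-TZVP//B3LYP-D3(BJ)/def2-SVP in the gas phase, in electronic energy, above the separated molecules.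

Now the reaction energies, in the same order of levels. Their reference is a -27.8 kcal/mol reaction energy at B3LYP-D3(BJ)/def2-SVP in the gas phase, in electronic energy, between the separate, relaxed molecules of the two sides. The other basis set, on those geometries, comes to a -30.1 kcal/mol reaction energy at B3LYP-D3(BJ)/6-31G(d)//B3LYP-D3(BJ)/def2-SVP in the gas phase, in electronic energy, between the separate, relaxed molecules of the two sides. Next stands a -35.5 kcal/mol reaction energy at PBE0-D3(BJ)/def2-SVP//B3LYP-D3(BJ)/def2-SVP in the gas phase, in electronic energy, between the separate, relaxed molecules of the two sides. The two remaining levels, on the same geometries, yield a -30.0 kcal/mol reaction energy at M06-2X/def2-TZVP//B3LYP-D3(BJ)/def2-SVP in the gas phase, in electronic energy, between the separate, relaxed molecules of the two sides and a -34.5 kcal/mol reaction energy at ωB97M-V/def2-TZVP//B3LYP-D3(BJ)/def2-SVP in the gas phase, in electronic energy, between the separate, relaxed molecules of the two sides.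

That leaves the barriers set against the geometry's own level, taken once more in the same order. To begin with, in electronic energy in the gas phase, the change from B3LYP-D3(BJ)/def2-SVP to B3LYP-D3(BJ)/6-31G(d)//B3LYP-D3(BJ)/def2-SVP moves the barrier, counted from the separated molecules, by 0.9 kcal/mol: the two values count as about the same. Next, in electronic energy in the gas phase, the change from B3LYP-D3(BJ)/def2-SVP to PBE0-D3(BJ)/def2-SVP//B3LYP-D3(BJ)/def2-SVP moves the barrier, counted from the separated molecules, by 0.2 kcal/mol: the two values count as about the same. Then, in electronic energy in the gas phase, the change from B3LYP-D3(BJ)/def2-SVP to M06-2X/def2-TZVP//B3LYP-D3(BJ)/def2-SVP raises the barrier, counted from the separated molecules, by 6.7 kcal/mol. Finally, in electronic energy in the gas phase, the change from B3LYP-D3(BJ)/def2-SVP to ωB97M-V/def2-TZVP//B3LYP-D3(BJ)/def2-SVP raises the barrier, counted from the separated molecules, by 4.6 kcal/mol.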